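What can be read off the drawing alone? The reactant `C[c:9]1[c:4](C)[nH][o:7][c:2]1=[O:6]` is a ring of five atoms. C4 carries a methyl group and sits next to the ring nitrogen, which bears a hydrogen. C9 carries the other methyl group and stands between C4 and C2. C2 bears the outer oxygen O6 and is tied to the ring oxygen O7, which in turn is bonded to the nitrogen. In the product `C[C:9]([C@:4]1(C)N[O:7]1)=[C:2]=[O:6]` the oxygen O7 has changed partners. C2-O7 breaks and C4-O7 forms, so C4, the nitrogen and O7 make a ring of three atoms. C4-C9 drops to a single bond, C2-C9 rises to a double bond, and C2 ends with two double bonds, one on either side. The reacting atoms C2, C9, C4 and O7 form a ring of four atoms at the transition state.

What would one say with nothing but these drawings? The forecaster reasoned that the product pays both for its small ring and for the cumulated unit on C2. It expected a step that costs much energy, and it expected the barrier to be set by that cost and by the lost delocalization of the five-membered ring. The forecaster concluded that the transition state should therefore be late. On the sequence, the forecaster argued that the stretch of C2-O7 would be helped by the neighbouring carbonyl group as C2 slides toward its new arrangement. Closure onto C4 was thought to need C4 to give up its double bond to C9, which should pay only once the other change is going. The forecaster pictured the break coming before the closure, and it expected two stages over a single saddle point.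

What has to be fixed ahead of any number? The convention for the energies: what follows is electronic energy at B3LYP-D3(BJ)/def2-SVP in the gas phase wherever nothing else is named, with each barrier counted from the minimum at the reactant end of the path. And the measure of bonding: the bond orders are of Wiberg's kind, in the IAO basis.

Where do the two bonds to O7 stand near the top of the path? The calculation gives a point there: 51% into the stretch of the path in which the bonds change, the electronic energy at B3LYP-D3(BJ)/def2-SVP in the gas phase stands at 79.8 kcal/mol above the minimum at the reactant end of the path; C4-O7 is 1.86 Å long (bond order 0.35), C2-O7 is 1.96 Å long (0.38). Where is the top itself? By the calculation, the transition state lies at 55% of the stretch of the path in which the bonds change. On the position: the blind forecast that the transition state would be late does not hold: judged by how far the bond changes have come, the transition state is central.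

How high is that top? The calculation gives a barrier of 80.2 kcal/mol in electronic energy above the minimum at the reactant end of the path at B3LYP-D3(BJ)/def2-SVP in the gas phase. On the same geometries it gives a barrier of 78.8 kcal/mol in electronic energy above the minimum at the reactant end of the path at ωB97M-V/def2-TZVP//B3LYP-D3(BJ)/def2-SVP in the gas phase. On the height: the blind forecast of 50.0 kcal/mol for the barrier in electronic energy above the minimum at the reactant end of the path at B3LYP-D3(BJ)/def2-SVP in the gas phase was 30.2 kcal/mol too low.

Which of the two bonds to O7 has come further at the saddle point? According to the calculation, at the transition state, C4-O7 is less advanced than C2-O7. Is that enough for a sequence along the whole path? On the sequence: the blind forecast that C2-O7 would change before C4-O7 along the path has the numbers leaning in its favour: they put C2-O7 ahead, though not by enough on every measure for a firm call. And does the path divide into parts? On its shape: the forecast that the path would run in two stages does not hold: along the path the bonds change in one stage.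

What remains to look at is the product end, where O7 should be asked about once again, along with the energy that is left. The calculation places a point there: 98% into the stretch of the path in which the bonds change, the electronic energy at B3LYP-D3(BJ)/def2-SVP in the gas phase stands at 60.2 kcal/mol above the minimum at the reactant end of the path; C4-O7 is 1.44 Å long (bond order 0.89), C2-O7 is 2.29 Å long (0.07).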